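Which groups sit on or next to the reacting atoms in `COC[C:4](/[CH:8]=[CH:2]\[CH:7]=[CH:9]\C)=[C:1]=O>>COC[C:4]1=[CH:8][CH:2]=[CH:7][C@H:9](C)[C:1]1=O`? The open chain `C/[CH:9]=[CH:7]/[CH:2]=[CH:8]\[C:4](=[C:1]=O)COC` has a ketene at one end: C1 carries a double bond to oxygen and a double bond to C4, and C4 bears a methoxymethyl group. At the other end, C9 bears a methyl group and one hydrogen. Between these ends runs a diene, with the C8-C2 double bond drawn cis, C4 and C7 on the same side of it, and the C7-C9 double bond drawn trans, the methyl group and C2 on opposite sides of it.

The step drawn here, read from left to right, is a six-electron ring closure of a dienylketene to a cyclohexa-2,4-dienone.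

What stands on the product side? Each side of the arrow holds one molecule, and `COCC1=CC=C[C@H](C)C1=O` is a six-membered carbon ring bearing a ketone.

Which bond is new? C1-C9 forms and closes the ring; no sigma bond breaks.

Which double bonds are gone, and which take their place? C1-C4 drops to a single bond, as do C8-C2 and C7-C9. C4-C8 and C2-C7 each rise to a double bond.

What has become of the two atoms joined? C1, the central ketene carbon in the chain, is now the ketone carbon of the ring. C9, an alkene carbon in the chain, is now a tetrahedral stereocentre drawn with one definite configuration, and it carries its methyl group and hydrogen next to the ketone.

In this class one molecule becomes another; for both reaction energies the reactant side's energy is taken off the product side's: a difference between the reactant and the product, each at its lowest located minimum; the level is B3LYP-D3(BJ)/def2-SVP in the gas phase, for geometries and harmonic frequencies too; free energies are for ideal gases at 298.15 K, each species at 1 atm. For this step the calculation gives a reaction energy of -26.7 kcal/mol in electronic energy and of -22.9 kcal/mol in free energy: its correction is +3.8 kcal/mol. This correction is made of +0.8 kcal/mol in zero-point energy and thermal enthalpy and +3.0 kcal/mol in the entropy term.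

Taking every class together, over 14,077 computed steps in which one molecule becomes another, none larger than 26 non-hydrogen atoms, the median correction is 0.0 kcal/mol, four in five from -1.7 kcal/mol to +2.8 kcal/mol; for any such step of a class not counted here the electronic reaction energy stands as the estimate; margin 2.8 kcal/mol. Within the class, over 127 counted steps, the correction has its median at +3.4 kcal/mol; +2.6 kcal/mol to +4.3 kcal/mol holds four of five; this step's own correction lies inside that range. For a further step of the class: add 3.4 kcal/mol to its electronic reaction energy to obtain the one in free energy; margin 0.9 kcal/mol, that range's farthest reach from its median; what the margin covers is the correction's spread, not the error of a reaction energy.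

On this step the coarser rule adds nothing: -26.7 kcal/mol against -22.9 kcal/mol computed, 3.8 kcal/mol apart, outside the coarser rule's margin of 2.8 kcal/mol. With the class's median instead, -26.7 kcal/mol plus 3.4 kcal/mol makes -23.3 kcal/mol, 0.4 kcal/mol away from the computed -22.9 kcal/mol, inside the class's margin of 0.9 kcal/mol; the nearer estimate is the class's.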